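Look with me at the two molecules as drawn. The first is `o1[cH:5][cH:6][cH:3][cH:7]1`, a five-membered ring in which the oxygen sits between C5 and C7, while C6 and C3 make up the back of the ring. The second is `O=C1C=CC(=O)[CH:9]=[C:2]1Br`, a six-membered ring with two carbonyl groups. C2 carries the bromine and has a carbonyl carbon as its neighbour; C9 carries a hydrogen and is joined to the other carbonyl carbon. What has to happen to reach `O=C1C=CC(=O)[C@@H:9]2[C@H:7]3O[C@H:5]([CH:6]=[CH:3]3)[C@:2]12Br`? C5-C2 forms and C7-C9 forms. C6-C3 rises to a double bond. C5-C6 drops to a single bond, C3-C7 drops to a single bond, and C2-C9 drops to a single bond. At the transition state the reacting atoms form a ring of six atoms, and its shape is endo.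

Now to the height of that saddle point. How high is the barrier, and from where do you count it? A convention comes before any number: what follows is electronic energy at ωB97M-V/def2-TZVP on geometries from B3LYP-D3(BJ)/def2-SVP in the gas phase wherever nothing else is named, with each barrier counted from the separated molecules. For this saddle point the calculation gives a barrier in electronic energy above the separated molecules at ωB97M-V/def2-TZVP//B3LYP-D3(BJ)/def2-SVP in the gas phase that comes to 16.1 kcal/mol.

Is that the only starting point you can choose? The two partners also form a complex, and with that zero you get a barrier in electronic energy above the complex of the two partners at ωB97M-V/def2-TZVP//B3LYP-D3(BJ)/def2-SVP in the gas phase that comes to 23.4 kcal/mol. How far apart do the two zeros lie at the level of the geometries? There, counted from the complex of the two partners the barrier in electronic energy at B3LYP-D3(BJ)/def2-SVP in the gas phase is 9.4 kcal/mol higher than counted from the separated molecules. One caution: in a basis of this size each partner borrows the other's basis functions once the two are close, which lowers the complex and the transition state by a few kcal/mol against the separated molecules (basis-set superposition).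

Next, keep every geometry fixed and change only the level. What does each one give? Side by side, keeping the structures of the saddle point and of the minima on both sides as B3LYP-D3(BJ)/def2-SVP gave them, the barrier in electronic energy above the separated molecules in the gas phase is 14.4 kcal/mol at B3LYP-D3(BJ)/def2-SVP, 17.4 kcal/mol at M06-2X/def2-TZVP, 9.6 kcal/mol at PBE0-D3(BJ)/def2-SVP, 12.8 kcal/mol at PBE0-D3(BJ)/def2-TZVP and 16.1 kcal/mol at ωB97M-V/def2-TZVP. You can also read each level as a shift. Taking one of them, set against B3LYP-D3(BJ)/def2-SVP, M06-2X/def2-TZVP//B3LYP-D3(BJ)/def2-SVP raises the barrier, counted from the separated molecules, by 3.0 kcal/mol, both in electronic energy in the gas phase. With the double-zeta variant of another functional, set against B3LYP-D3(BJ)/def2-SVP, PBE0-D3(BJ)/def2-SVP//B3LYP-D3(BJ)/def2-SVP lowers the barrier, counted from the separated molecules, by 4.8 kcal/mol, both in electronic energy in the gas phase. With its triple-zeta variant, set against B3LYP-D3(BJ)/def2-SVP, PBE0-D3(BJ)/def2-TZVP//B3LYP-D3(BJ)/def2-SVP lowers the barrier, counted from the separated molecules, by 1.6 kcal/mol, both in electronic energy in the gas phase.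

What does a surrounding medium do to the same saddle point? For one continuum, going from the gas phase to a conductor-like polarizable continuum model of acetonitrile at B3LYP-D3(BJ)/def2-SVP, in electronic energy, lowers the barrier, counted from the separated molecules, by 1.7 kcal/mol. With the other model of that solvent, going from the gas phase to the SMD (solvation model based on density) continuum model of acetonitrile at B3LYP-D3(BJ)/def2-SVP, in electronic energy, lowers the barrier, counted from the separated molecules, by 1.5 kcal/mol. Turning to the second solvent, going from the gas phase to a conductor-like polarizable continuum model of toluene at B3LYP-D3(BJ)/def2-SVP, in electronic energy, moves the barrier, counted from the separated molecules, by 0.9 kcal/mol, which counts as about the same. Finally, going from the gas phase to the SMD (solvation model based on density) continuum model of toluene at B3LYP-D3(BJ)/def2-SVP, in electronic energy, moves the barrier, counted from the separated molecules, by 0.2 kcal/mol, which counts as about the same.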